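`FC(F)(F)[C:1]([CH:8]=[CH2:6])=[CH2:3].CCC(=O)[C:5](C)=[CH2:9]`

Begin with the ring of six atoms in which the bonds change: C1, C8, C6, C9, C5 and C3, in the step `FC(F)(F)[C:1]([CH:8]=[CH2:6])=[CH2:3].CCC(=O)[C:5](C)=[CH2:9]>>CCC(=O)[C@:5]1(C)[CH2:3][C:1](C(F)(F)F)=[CH:8][CH2:6][CH2:9]1`. C1 carries the trifluoromethyl group, and C5 carries a methyl group and the propanoyl group. The step drawn here, read from left to right, is a Diels-Alder reaction. Two bonds form, C6-C9 and C3-C5. C1-C3, C6-C8 and C9-C5 each drop to a single bond, and C8-C1 rises to a double bond.

So what is "the barrier" of this step? You can quote one saddle point as several numbers, all of them correct. Which kind of energy do you mean? From where do you start the count?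

Let us fix a convention first. What follows is electronic energy at ωB97M-V/def2-TZVP on geometries from B3LYP-D3(BJ)/def2-SVP in the gas phase, with each barrier counted from the separated molecules, wherever nothing else is named. On that footing the calculation places the saddle point at a barrier of 16.3 kcal/mol above the separated molecules, in electronic energy at ωB97M-V/def2-TZVP//B3LYP-D3(BJ)/def2-SVP in the gas phase.

Now walk through the kinds of energy, one at a time. What happens with zero-point energy? The climb comes out as a barrier of 18.0 kcal/mol above the separated molecules, in electronic energy with zero-point energy at ωB97M-V/def2-TZVP//B3LYP-D3(BJ)/def2-SVP in the gas phase.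

The enthalpy of activation is the heat content of the transition state minus that of the starting molecules, with vibrational and thermal terms included at constant pressure. For this step you get a barrier of 17.3 kcal/mol above the separated molecules, in enthalpy at ωB97M-V/def2-TZVP//B3LYP-D3(BJ)/def2-SVP in the gas phase.

And free energy? The saddle point now stands at a barrier of 30.8 kcal/mol above the separated molecules, in free energy (harmonic, 1 atm) at ωB97M-V/def2-TZVP//B3LYP-D3(BJ)/def2-SVP in the gas phase. What about the treatment of low modes? The climb now comes out as a barrier of 32.0 kcal/mol above the separated molecules, in free energy (low modes after Grimme, 1 atm) at ωB97M-V/def2-TZVP//B3LYP-D3(BJ)/def2-SVP in the gas phase.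

Then change the standard state. The harmonic treatment comes to a barrier of 28.9 kcal/mol above the separated molecules, in free energy (harmonic, 1 M) at ωB97M-V/def2-TZVP//B3LYP-D3(BJ)/def2-SVP in the gas phase. The treatment of low modes comes to a barrier of 30.1 kcal/mol above the separated molecules, in free energy (low modes after Grimme, 1 M) at ωB97M-V/def2-TZVP//B3LYP-D3(BJ)/def2-SVP in the gas phase.

Now look at the zero itself. The two partners can sit together in a complex, and that minimum is a second place to start from. From there the step shows a barrier of 20.4 kcal/mol above the complex of the two partners, in electronic energy at ωB97M-V/def2-TZVP//B3LYP-D3(BJ)/def2-SVP in the gas phase. Return to free energy, still counting from the complex. The step then shows a barrier of 22.5 kcal/mol above the complex of the two partners, in free energy (low modes after Grimme, 1 atm) at ωB97M-V/def2-TZVP//B3LYP-D3(BJ)/def2-SVP in the gas phase.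

How far apart do the two zeros lie? Counted from the complex of the two partners the barrier in electronic energy at B3LYP-D3(BJ)/def2-SVP in the gas phase is 6.3 kcal/mol higher than counted from the separated molecules. One caution: in a basis of this size each partner borrows the other's basis functions once the two are close, which lowers the complex and the transition state by a few kcal/mol against the separated molecules (basis-set superposition).

Where does the step lead? The step has a reaction energy that comes to -35.3 kcal/mol between the minima at the two ends of the path, in electronic energy at B3LYP-D3(BJ)/def2-SVP in the gas phase. The step shows a reaction energy that comes to -38.8 kcal/mol between the minima at the two ends of the path, in electronic energy at ωB97M-V/def2-TZVP//B3LYP-D3(BJ)/def2-SVP in the gas phase.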